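Student: What happens when ethene meets this small ring, and how high is the barrier from one level of theory to another?

Tutor: Let us read the structures as drawn. The ring compound `[H]/N=C1\C[O:5]\[C:6]1=N\[H]` has four ring atoms: the oxygen O5, a methylene group, and two carbons that each carry an imine group with a hydrogen on nitrogen. C6 is one of these imine carbons, and it is bonded directly to O5. On its other side O5 holds the methylene group. The partner `[CH2:9]=[CH2:4]` is ethene, with two methylene ends, C9 and C4, and nothing else on them.

Now look at the product, `[H]/N=C1\C[O:5][CH2:4][CH2:9]\[C:6]1=N\[H]`. Both ethene carbons stand between C6 and O5. To get there, C9-C6 forms, C4-O5 forms, and C6-O5 breaks, while C4-C9 drops to a single bond. The ethene unit is inserted into the ring bond, so a ring of six atoms results. At the saddle point the reacting atoms C6, O5, C4 and C9 form a ring of four atoms.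

What does this exchange of bonds cost? And what does each of the other levels say on the same optimised structures? A word on conventions before any energy: barriers are counted from the separated molecules; unless something else is named they are given in electronic energy, in the gas phase, at B3LYP-D3(BJ)/def2-SVP.

For the barriers themselves, with the saddle point and the minima on both sides kept as optimised at B3LYP-D3(BJ)/def2-SVP, the barrier in electronic energy above the separated molecules in the gas phase comes to 55.0 kcal/mol at B3LYP-D3(BJ)/def2-SVP, 63.4 kcal/mol at M06-2X/def2-TZVP and 61.8 kcal/mol at ωB97M-V/def2-TZVP.

Next, each of the other levels is set against the geometry's own. In electronic energy in the gas phase, the change from B3LYP-D3(BJ)/def2-SVP to M06-2X/def2-TZVP//B3LYP-D3(BJ)/def2-SVP raises the barrier, counted from the separated molecules, by 8.4 kcal/mol. For the remaining level, in electronic energy in the gas phase, the change from B3LYP-D3(BJ)/def2-SVP to ωB97M-V/def2-TZVP//B3LYP-D3(BJ)/def2-SVP raises the barrier, counted from the separated molecules, by 6.8 kcal/mol.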